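A: The forecaster could see the structures, the bonds that change, the level, the medium and what was asked. It could see no number of the calculation: no energy, no length, no bond order. The step in front of it: `CO[C@@H]1[C@@H]([N+](=O)[O-])[C@H:7]2[CH:5]=[CH:4][C@@H:9]1[C:6](=O)[O:1]2>>O=[C:6]=[O:1].CO[C@@H]1[C@@H]([N+](=O)[O-])[CH:7]=[CH:5][CH:4]=[CH:9]1`.

A: The step drawn here, read from left to right, is a retro-Diels-Alder loss of carbon dioxide from the bicyclic adduct of a 2-pyrone and an alkene.

B: Read the drawing for me. What is bonded to what in `CO[C@@H]1[C@@H]([N+](=O)[O-])[C@H]2C=C[C@@H]1C(=O)O2`?

A: The molecule is built on a carbon ring of six members. That ring holds C7, C5, C4 and C9 and two further carbons. One of these carries the methoxy group and stands next to C9. The other carries the nitro group and stands next to C7. C4-C5 is the double bond of the ring. A bridge of two atoms, C6 and O1, spans the ring: C6 is bonded to C9, O1 is bonded to C7, and C6 also carries a carbonyl oxygen.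

B: And what has to go?

A: C9-C6 and C7-O1 break. The bridge leaves as `O=[C:6]=[O:1]`, and the ring stays behind as `CO[C@H]1[CH:9]=[CH:4][CH:5]=[CH:7][C@@H]1[N+](=O)[O-]`. In the drawing, C5-C7 and C9-C4 each rise to a double bond, C4-C5 drops to a single bond, and O1-C6 rises to a double bond.

B: What did the forecaster make of the height of the barrier?

A: The forecaster reasoned that the barrier would pay for the partial breaking of two strong bonds. It expected the stability of linear carbon dioxide and the conjugation gained in the diene to offset part of that bill.

B: And the two bonds, would they stretch alike?

A: The forecaster expected uneven breaking. It reasoned that stretching C9-C6 would put carbanion-like character on C9 and relay it into the developing diene. It thought that C7-O1 would keep some ionic character. The forecaster argued that the nitro group would disfavour positive character at C7 and keep C7-O1 shorter. The forecaster expected the carbon-carbon bond to be the longer one at the saddle point.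

B: What of the look of the transition state?

A: The forecaster reasoned that the release of a gas molecule should make the step strongly downhill. It concluded that the transition state would be central, at moderate bond extensions.

B: Then over to the calculation. Take the carbon-carbon bond.

A: The path begins with a C9-C6 distance of 1.53 Å at the reactant end of the path and reaches a C9-C6 distance of 1.78 Å at the transition state. The forecast of 2.30 Å for C9-C6 proved 0.52 Å too long.

B: And the carbon-oxygen bond?

A: Here the same two points give a C7-O1 distance of 1.45 Å at the reactant end of the path and a C7-O1 distance of 2.16 Å at the transition state. The forecast of 2.05 Å for C7-O1 proved 0.11 Å too short, which counts as a hit.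

B: Lengths alone say little about how far each bond has gone. What do the bond orders add?

A: Charges are IAO charges and bond orders are Wiberg bond orders in the IAO basis, at B3LYP-D3(BJ)/def2-SVP. The bond order of C9-C6 at the transition state, 0.59, is larger than that of C7-O1, 0.28. Around the ring, the transition state has a bond order of 1.27 for C9-C4 at the transition state, a bond order of 1.43 for C5-C7 and a bond order of 1.45 for C4-C5. In the departing fragment, the same point has a bond order of 1.50 for O1-C6.

B: What do the two bridge atoms carry?

A: The bridge shows -0.34 e on O1 at the reactant end of the path and -0.43 e on O1 at the transition state. Beside that stand 0.52 e on C6 at the reactant end of the path and 0.54 e on C6 at the transition state.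

B: How far has each breaking bond come, then?

A: C9-C6 has made 37% of its change in bond order, and C7-O1 has made 69% of its change in bond order. Along the path C7-O1 changes before C9-C6. The two breaking bonds have made 53% of their change in bond order on average at the transition state, with a synchronicity of 0.69 at the transition state. The path runs in one stage.

B: And the position of the saddle point?

A: The blind forecast that the transition state would be central holds: the transition state is central.

B: That leaves the energies. Where does the path end, and how high is the climb?

A: Unless the sentence names something else, read every energy as free energy (low modes after Grimme, 1 M) at ωB97X-D/def2-TZVP on geometries from B3LYP-D3(BJ)/def2-SVP in the gas phase and every barrier as measured from the minimum at the reactant end of the path. The far end of the path comes with a reaction energy that comes to -15.5 kcal/mol between the minima at the two ends of the path, in free energy (low modes after Grimme, 1 M) at ωB97X-D/def2-TZVP//B3LYP-D3(BJ)/def2-SVP in the gas phase. The climb to the transition state comes out as a 34.7 kcal/mol barrier above the minimum at the reactant end of the path, in free energy (low modes after Grimme, 1 M) at ωB97X-D/def2-TZVP//B3LYP-D3(BJ)/def2-SVP in the gas phase. The blind forecast of 30.0 kcal/mol for the barrier in free energy (low modes after Grimme, 1 M) above the minimum at the reactant end of the path at ωB97X-D/def2-TZVP//B3LYP-D3(BJ)/def2-SVP in the gas phase proved 4.7 kcal/mol too low.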